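`C/[N+:9]([CH2-:7])=[CH:1]\C#N.CC[C:8]#[CH:5]`

On seeing the two structures, the forecaster pictured a three-atom unit running from C7 through N9 to C1 that would add across the triple bond in a single passage. The forecaster reasoned that the cyano group on C1 would leave that end the weaker donor, and that the bare methylene end C7 would be the stronger one. It reasoned that the ethyl group on C8 would make the terminal C5 the place where an incoming donor should be accepted best. The forecaster therefore expected C7-C5 to be the tighter contact at the saddle point, and it expected C1-C8 to stay the more open one. For the barrier, the forecaster argued that an alkyne lacking any group to pull electrons would give only a moderate electronic match. It thought that bringing two molecules together should cost entropy, and that the cyano-bearing ylide would be somewhat tamed. As to the look of the saddle point, the forecaster expected forming bonds still stretched and an alkyne hardly bent, so it guessed an early position.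

What has to be known before any of this can be tested? The reaction as drawn is `C/[N+:9]([CH2-:7])=[CH:1]\C#N.CC[C:8]#[CH:5]>>CC[C:8]1=[CH:5][CH2:7][N:9](C)[C@@H:1]1C#N`. Names come next: partner A is `[CH2-:7]/[N+:9](C)=[CH:1]/C#N`, which bears C1, C7 and N9, and partner B is `[CH:5]#[C:8]CC`, which bears C5 and C8. The drawn structures say that C1-C8 forms and C7-C5 forms, closing a five-membered ring in `CCC1=CCN(C)[C@@H]1C#N`. Does the path contain any stop on the way? In the calculation the path has a single stage, and the saddle point carries a single imaginary frequency of 349i cm-1.

How wide are the two gaps there? The optimised saddle point has C1-C8 measuring 2.51 Å at the transition state. On that distance, the forecast of 2.50 Å for C1-C8 is 0.01 Å shorter than the calculated value and counts as a hit. The other contact appears as C7-C5 measuring 2.34 Å. The forecast of 2.15 Å for C7-C5 is 0.19 Å shorter than the calculated value. For scale, the ring ends with C1-C8 measuring 1.53 Å at the product end of the path and C7-C5 measuring 1.50 Å.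

A distance alone does not say how much bonding is present, and a definition is needed: charges are IAO charges and bond orders are Wiberg bond orders in the IAO basis, at B3LYP-D3(BJ)/def2-SVP. By that count, C1-C8 has covered 20% of the way to its product bond order at the transition state, and C7-C5 has covered 25% of the way to its product bond order. The triple bond of partner B retains a C8-C5 bond order of 2.60, and the ylide keeps a C7-N9 bond order of 1.38. How much charge has crossed between the molecules? The answer from the computed populations is that partner A has given up 0.07 e of charge at the transition state. Overall, on average the two forming bonds stand at 23% of their change in bond order at the transition state. Where the saddle point lies along the path: the blind forecast that the transition state would be early holds: the saddle point is early.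

How high is the climb, and against what is it counted? The convention must be fixed: what follows is free energy (harmonic, 1 M) at PBE0-D3(BJ)/def2-TZVP on geometries from B3LYP-D3(BJ)/def2-SVP in the gas phase wherever nothing else is named, with each barrier counted from the separated molecules. What does bending each molecule into its saddle-point shape cost? Here the electronic distortion energy of partner A at B3LYP-D3(BJ)/def2-SVP in the gas phase, 7.2 kcal/mol, and that of partner B, 7.3 kcal/mol, are about the same. Set against these costs stands an electronic interaction energy of -14.4 kcal/mol between the two distorted partners at the transition state at B3LYP-D3(BJ)/def2-SVP in the gas phase. In the purely electronic count this leaves a barrier of 0.0 kcal/mol in electronic energy above the separated molecules at B3LYP-D3(BJ)/def2-SVP in the gas phase. The closed ring lies at a reaction energy of -61.9 kcal/mol in free energy (harmonic, 1 M) between the separate, relaxed molecules of the two sides at PBE0-D3(BJ)/def2-TZVP//B3LYP-D3(BJ)/def2-SVP in the gas phase. The quantity that remains to be asked for is the free energy of activation, and the computation yields a barrier of 12.3 kcal/mol in free energy (harmonic, 1 M) above the separated molecules at PBE0-D3(BJ)/def2-TZVP//B3LYP-D3(BJ)/def2-SVP in the gas phase. Against that figure, the blind forecast of 22.0 kcal/mol for the barrier in free energy (harmonic, 1 M) above the separated molecules at PBE0-D3(BJ)/def2-TZVP//B3LYP-D3(BJ)/def2-SVP in the gas phase lies 9.7 kcal/mol over the calculated value.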